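The two reactants are ethane, `C[CH3:3]`, and a charge-separated partner, `[H]/N=[C:1](\C)[N@@H+:8]([CH2-:5])C#C`. In the second one, N8 carries a formal positive charge and four neighbours: a hydrogen, an ethynyl group, the carbon C1 and the carbon C5. C5 is a methylene group with a formal negative charge. C1 is the carbon of an imine unit and also bears a methyl group. In ethane, C3 is one of the two methyl carbons and H3 is one of its hydrogens.

Setting the reactants beside the products `C#C[NH:8][CH3:5]` and `[H]/N=[C:1](\C)[CH2:3]C` shows four changes. C5-H3 forms, which makes C5 a methyl group on N8. C3-C1 forms, which puts an ethyl group on the imine carbon. C3-H3 breaks and C1-N8 breaks. Both products are drawn with no formal charges. The reacting atoms C3, H3, C5, N8 and C1 make up a ring of five atoms at the transition state.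

The forecaster reasoned that the negatively charged C5 next to the positive nitrogen would be a very strong base and eager to take H3. It expected C5 to sit close to H3 at the saddle point. The forecaster thought that C1-N8 only has to lengthen as C3 comes near, and it expected this bond to be clearly stretched but to have changed less in bond order than C5-H3. On the barrier, the forecaster argued that the hydrogen belongs to an unactivated alkane and that C3 should be a poor nucleophile. It therefore expected a demanding climb even though the neutral products should lie well below the charged reactant.

The energies are electronic energies at B3LYP-D3/TZVP in the gas phase, each side as the set optimised it, each molecule on its own: the energies and the saddle point come from the RGD1 data set, which assigned the saddle point to this reaction with a trained classifier and reports no path followed from it at a DFT level. Ours are the bond orders (Wiberg, IAO basis) and the IAO charges, at B3LYP-D3(BJ)/def2-SVP on the set's geometries.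

The optimised saddle point has lengths of 1.34 Å for C5-H3 and 2.69 Å for C3-C1 and 1.51 Å for C3-H3 and 1.57 Å for C1-N8 at the transition state. For the hydrogen and its new partner, the forecast of 1.40 Å for C5-H3 is 0.06 Å longer than the calculated value and counts as a hit. The forecast of 1.90 Å for C1-N8 is 0.33 Å longer than the calculated value.

How far has each bond changed in this picture? The bond orders say that C5-H3 has made 55% of its change in bond order, and C3-H3 has made 58% of its change in bond order. On the two bonds at C1, C3-C1 has made 14% of its change in bond order, and C1-N8 has made 12% of its change in bond order. Comparing the hydrogen transfer with the carbon-nitrogen bond, the forecast that C5-H3 would be further along than C1-N8 at the transition state holds: at the transition state, C5-H3 is further along than C1-N8; by the shares of their change, 55% for C5-H3 and 12% for C1-N8. Over the whole ring, the four forming and breaking bonds have made 35% of their change in bond order on average, and the saddle point is early.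

How high is the climb? The calculation finds a 24.8 kcal/mol barrier above the separate reactants. On that height, the blind forecast of 35.0 kcal/mol for the barrier lies 10.2 kcal/mol over the calculated value. Between the two sides there is a reaction energy of -78.9 kcal/mol. The way back faces a reverse barrier above the separate products that comes to 103.7 kcal/mol.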